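The forecaster thought at once of the allyl group on the sulfoxide sulfur and of the cationic fused ring beside it.

The step as drawn is `C[C@@H](O)[C@H]1C(=O)N2C(C(=O)[O-])=C(c3cn4c[n+]([C@@H]5CN[C@H](C(=O)N(C)C)C5)c([S@:5]([CH2:1][CH:4]=[CH2:7])=[O:6])c4s3)[C@H](C)[C@H]12>>[CH:4](=[CH2:1])[CH2:7][O:6][S:5]c1[n+](cn2cc(sc12)C1=C(N2C([C@@H]([C@H]2[C@H]1C)[C@@H](C)O)=O)C([O-])=O)[C@H]1C[C@H](NC1)C(N(C)C)=O`. The reaction is a [2,3]-sigmatropic shift of an allyl sulfoxide.

In the reactant S5 carries O6, the methylene carbon C1 and a carbon of the fused ring, and C1 is joined through C4 to the alkene end C7. That ring carbon stands next to the nitrogen with the formal positive charge. The same nitrogen bears the pyrrolidine ring with its dimethylamide group. A four-membered lactam ring and a carboxylate with its negative charge stand elsewhere in the molecule. In the product S5 keeps O6 and the ring carbon. C7-O6 forms, C1-S5 breaks, S5-O6 falls to a single bond, C7-C4 turns into a single bond, and C4-C1 turns into a double bond.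

How high should the barrier be? The forecaster judged that the unsubstituted allyl group would bring no bias at C1 or C7. It reasoned that the electron-poor ring should help sulfur accept electron density. The forecaster expected the same ring to stabilize the product through the sulfur lone pairs. A barrier slightly lower than for a simple aryl allyl sulfoxide should follow from that. The forecaster inferred a ceiling for that simple case from how readily such sulfoxides racemize. The carboxylate and the pyrrolidine should take no direct part.

What should the transition state look like? The forecaster assumed that breaking of the sulfur-carbon bond would run ahead of oxygen-carbon bond formation. C1-S5 should be clearly stretched from its length in the reactant. C7-O6 should stay clearly longer than in the product.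

Now the calculation. Both energies and geometries were computed with the neural network potential OrbMol v2. The scale is gas-phase electronic energy, from the reactant-side minimum. The reactant faces a 23.1 kcal/mol barrier. The blind guess of 19.0 kcal/mol for the barrier lies 4.1 kcal/mol under the calculated value. The step comes with a -7.4 kcal/mol reaction energy, between the path's two minima. The path was traced from one starting conformer.

How far have the bonds changed at the saddle point? Bond orders are Wiberg values, from GFN2-xTB. The two bonds drawn as forming and breaking show C7-O6 with a bond order of 0.26 at the saddle and C1-S5 with a bond order of 0.40. The allyl and sulfur-oxygen bonds show S5-O6 with a bond order of 1.61, C4-C1 with a bond order of 1.44 and C7-C4 with a bond order of 1.52.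

What of the lengths? Take the sulfur-carbon bond. The reactant has C1-S5 at 1.82 Å at the reactant end of the path, and the saddle point has C1-S5 measuring 2.42 Å at the saddle point. The forecast of 2.40 Å for C1-S5 is 0.02 Å shorter than the calculated value.

The oxygen-carbon bond remains. The product has C7-O6 measuring 1.45 Å at the product end, and the saddle point has C7-O6 at 2.12 Å at the saddle. The guess of 2.10 Å for C7-O6 is 0.02 Å shorter than the calculated value. The potential was trained to match ωB97M-V/def2-TZVPD. To match DFT on like steps, the energy of the saddle point was lowered by three tenths of a kcal/mol. The gas-phase reaction energy does not settle the direction: in solution an allylic sulfoxide is usually more stable than its sulfenate, though less so with an electron-poor ring on sulfur.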